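`O=[C:3]1[CH2:7][CH:2]=[CH:4][C@H:9](C2CCCC2)[O:8]1>>O=[C:3]=[O:8].C1CCC(/[CH:9]=[CH:4]/[CH:2]=[CH2:7])C1`

`O=[C:3]1[CH2:7][CH:2]=[CH:4][C@H:9](C(F)(F)F)[O:8]1>>O=[C:3]=[O:8].FC(F)(F)/[CH:9]=[CH:4]/[CH:2]=[CH2:7]`

As drawn, from left to right, either reaction is a retro-hetero-Diels-Alder loss of carbon dioxide from a 3,6-dihydro-2-pyranone to a diene.

What stays the same in both reactions is the ring and every bond that changes in it. The cyclopentyl member and the trifluoromethyl member each start from a cyclic ester with six ring atoms, one of them oxygen. Going round the ring from the carbonyl carbon C3, the atoms are the methylene carbon C7, the alkene carbons C2 and C4, the substituted carbon C9 and the ester oxygen O8, which closes back to C3. In both members the bonds C7-C3 and C9-O8 break, and the drawing shows no new bond between atoms that were unbonded. Of the bonds that remain, C7-C2 rises to a double bond, C4-C9 rises to a double bond, O8-C3 rises to a double bond, and C2-C4 drops to a single bond. The one group that is changed is the substituent on C9: a cyclopentyl ring in the cyclopentyl member, a trifluoromethyl group in the trifluoromethyl member. In each it stands directly on a reacting atom, the carbon end of the breaking bond C9-O8. C3 and O8 depart with the carbonyl oxygen as carbon dioxide. The other product is an open-chain diene, C7 its methylene terminus and C9 the terminus that bears the group.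

For either member a barrier is the height above the reactant at its lowest located minimum; gaps of 1.0 kcal/mol or less are left uncalled; both kinds of energy are asked on one set of geometries, optimised at B3LYP-D3(BJ)/def2-SVP, with the harmonic frequencies from there; the level and the medium stay the same throughout: B3LYP-D3(BJ)/def2-SVP, in the gas phase; for the free energies every molecule counts as an ideal gas at 1 atm and 298.15 K.

In electronic energy the barrier is 36.9 kcal/mol for the cyclopentyl member and 43.6 kcal/mol for the trifluoromethyl member; the cyclopentyl member's is the lower by 6.7 kcal/mol.

The barriers in free energy are 33.6 kcal/mol for the cyclopentyl member and 40.7 kcal/mol for the trifluoromethyl member: the cyclopentyl member has the lower one, by 7.1 kcal/mol.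

The barriers move by -3.3 kcal/mol for the cyclopentyl member and by -2.9 kcal/mol for the trifluoromethyl member between electronic energy and free energy; the trifluoromethyl member's barrier less the cyclopentyl member's makes a gap of +6.7 kcal/mol before the change and of +7.1 kcal/mol after, a move of 0.4 kcal/mol.

For the 387 pairs counted in this class, which 306 reactions make up, a single barrier moves by a median of 2.1 kcal/mol, the gap of a pair by a median of 0.5 kcal/mol, signs left aside; eight of ten gaps keep within 1.1 kcal/mol; where the gap is called in electronic energy, in 267 pairs, the order holds in free energy in 242, turns in 1 and is too close to call in 24; the count holds this pair too.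

If a further pair of this class is in question, the gap in electronic energy carries over to free energy as it is, within 1.1 kcal/mol in eight cases of ten; a single barrier is another matter: its median move, 2.1 kcal/mol, is at least twice the gap's, 0.5 kcal/mol; these numbers are on the change of the kind of energy alone, not on how true the harmonic treatment is.

Here the gap moves by 0.4 kcal/mol and so lies within the 1.1 kcal/mol that eight of ten keep; the pair's order holds: the cyclopentyl member has the lower barrier in electronic energy and in free energy.

How often such an estimate holds was counted on some computed cases of the class; for further cases it may hold less often.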